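The ring of atoms in which the bonds change has four members at the saddle point of this reaction: `N[C:8](=O)[NH:7][CH2:6]O>>[H]/[N:7]=[CH:6]\O.N[CH:8]=O`. A carbon-hydrogen bond forms, a carbon-hydrogen bond breaks, a carbon-nitrogen bond breaks and a carbon-nitrogen single bond becomes a double bond: this pattern the step shares with the other members of its class, steps that start from one molecule, all from two public data sets, all recomputed at one level. Of a structure only the changing bonds, and which of them have an atom in common, decide on membership; 10 non-hydrogen atoms is the largest member's size.

What is the reactant? It is `N[C:8](=O)[NH:7][CH2:6]O`, a urea with a hydroxymethyl group on one of its nitrogens. C8 is the carbonyl carbon, bonded to the oxygen, to an amino group and to N7. N7 bears one hydrogen and links C8 to C6. C6 bears a hydroxyl group and two hydrogens, and one of these two is H6.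

Which atoms make up the ring at the saddle point? They are H6, C6, N7 and C8, and the hydrogen H6 stands in it between the two carbons.

Which bonds change? C6-H6 breaks and C8-H6 forms, which gives H6 a new carbon partner. N7-C8 breaks, and the one molecule becomes two. C6-N7 rises to a double bond.

What is new in the products? One of them is `N[CH:8]=O`, formamide, where C8 now bears the former H6 beside its oxygen and its amino group. The other is `[H]/[N:7]=[CH:6]\O`, formimidic acid, where the new double bond joins C6 to N7 and the nitrogen has lost its bond to the carbonyl carbon.

B3LYP-D3(BJ)/def2-SVP, gas phase, for energies, geometries and harmonic frequencies alike; in this class one molecule passes through the saddle point, and both barriers count from the minimum at the reactant end of the path. No vibration is ever at rest; what all of them keep at absolute zero is the zero-point energy, and its change enters the barrier. This step has an electronic barrier of 95.3 kcal/mol; with zero-point energy it stands at 90.3 kcal/mol: a correction of -5.0 kcal/mol. In the 83 steps counted for this class the median correction is -4.1 kcal/mol, four in five from -5.1 kcal/mol to -3.6 kcal/mol; this step's correction lies inside that range. With 4.1 kcal/mol taken off, the electronic barrier met the barrier with zero-point energy within 1.0 kcal/mol in at least four of five counted steps; the same serves for a further step of the class. Applied here the rule yields 91.2 kcal/mol, the calculation 90.3 kcal/mol; that leaves 0.9 kcal/mol, which is inside the margin.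

How often such an estimate holds was counted on some computed cases of the class; for further cases it may hold less often.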